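Which bonds have to be made and broken in `Br[C:3]([CH:1]=[CH2:4])=[CH2:2].O=C[CH:6]=[CH2:7]>>O=C[C@H:6]1[CH2:4][CH:1]=[C:3](Br)[CH2:2][CH2:7]1`, and how far does the barrier depend on the calculation behind it?

As drawn, from left to right, this step is a Diels-Alder reaction.

Two bonds have to be made, C4-C6 and C2-C7, and no bond breaks. Four other bonds change their order. C4-C1 drops to a single bond, C3-C2 drops to a single bond, and C6-C7 drops to a single bond, while C1-C3 rises to a double bond.

Now look at what these atoms carry. The diene is a chain of four carbons, running C2, C3, C1, C4, with double bonds at C3-C2 and C4-C1 and a single bond at C1-C3 between them. C2 and C4 are its two methylene ends, C1 bears one hydrogen, and C3 bears the bromine atom. Its partner is propenal, with the carbon-carbon double bond C6-C7. C7 is a methylene end, and C6 bears one hydrogen and the aldehyde group.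

So C4, the methylene end on the side of C1, meets C6, the carbon with the aldehyde group. C2, the methylene end beside the bromine-bearing carbon, meets C7, the methylene end of propenal.

What is new in the product is a six-membered carbon ring, closed by C4-C6 and C2-C7. Its one double bond is C1-C3, with bromine on C3 and hydrogen on C1. C6 keeps the aldehyde group and is drawn as a stereocentre.

Gas phase, electronic energies, barriers from the separated molecules; the geometries come from B3LYP-D3(BJ)/def2-SVP.

Between B3LYP-D3(BJ)/def2-SVP and B3LYP-D3(BJ)/def2-TZVP this step's barrier moves by +3.7 kcal/mol: from 9.5 kcal/mol to 13.2 kcal/mol.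

For that change the class's median is +4.1 kcal/mol over 3,831 steps computed alike; eight of ten lie between +3.3 kcal/mol and +5.1 kcal/mol; this step lies inside that span.

For a next step of this class computed alike: add the class's median to the barrier at B3LYP-D3(BJ)/def2-SVP and allow for 1.0 kcal/mol: so near the sum came to the barrier at B3LYP-D3(BJ)/def2-TZVP in eight of ten or more of these steps.

For this step too the sum came within the allowance: 13.6 kcal/mol, 0.4 kcal/mol from its barrier at B3LYP-D3(BJ)/def2-TZVP.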